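`CO[C@@H]1[C@@H](C#N)[C@@H:5]2[N:1]=[N:4][C@H:9]1[CH:7]=[N:2]2`

The cyano group sits on the ring carbon joined to C5, and the methoxy group sits on the ring carbon joined to C9, in the step `CO[C@@H]1[C@@H](C#N)[C@@H:5]2[N:1]=[N:4][C@H:9]1[CH:7]=[N:2]2>>CO[C@@H]1[C@@H](C#N)[CH:5]=[N:2][CH:7]=[CH:9]1.[N:4]#[N:1]`. Neither group stands on a reacting atom: C5 and C9 each carry one hydrogen, and each has one of the two substituted carbons as a neighbour. C5 and C9 are the two bridgeheads of the bicycle, and three bridges of two atoms each run between them. One bridge is the pair N1 and N4, joined by a double bond, with N1 on C5 and N4 on C9. Another is the pair N2 and C7, also joined by a double bond, with N2 on C5 and C7 on C9. The third is the pair of substituted carbons. Any two bridges close a six-membered ring with the bridgeheads, so the drawn reactant holds three such rings.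

Setting the two sides of the arrow against each other shows what the step must do. N1 and N4 leave as dinitrogen, `[N:4]#[N:1]`. C9-N4 breaks and N1-C5 breaks, so two bonds break and none forms. N4-N1 rises to a triple bond. C5-N2 rises to a double bond, and C9-C7 rises to a double bond, while N2-C7 drops to a single bond. What stays behind is the single six-membered ring of `CO[C@H]1[CH:9]=[CH:7][N:2]=[CH:5][C@@H]1C#N`, in which C5, N2, C7 and C9 form an unbroken chain with a double bond at each end. The two substituted carbons close that chain into the ring, and each keeps its group and its hydrogen. How high is the barrier to this loss of dinitrogen?

Each number in a solvent rests on single points at the gas-phase geometries, in electronic energy at B3LYP-D3(BJ)/def2-SVP, and is set against the gas phase; the barrier is counted from the minimum at the reactant end of the path; up to 0.5 kcal/mol counts as about the same. The calculation finds a barrier of 7.1 kcal/mol in the gas phase. For acetonitrile, the conductor-like model raises the barrier by 2.1 kcal/mol; SMD raises it by 2.6 kcal/mol. For toluene, the conductor-like model raises the barrier by 1.1 kcal/mol; SMD raises it by 1.2 kcal/mol. In the conductor-like model the barrier comes out 1.0 kcal/mol higher in acetonitrile than in toluene. The charges are IAO charges. The labelled atoms are, as drawn, the bridgeheads C5 and C9 and the bridge atoms N1, N4, N2 and C7: C9-N4 and N1-C5 break, N4-N1 rises to a triple bond, C5-N2 and C9-C7 rise to double bonds, and N2-C7 drops to a single bond. Signs aside, the labelled atoms bear about as much charge at the transition state as at the reactant end of the path. Of every 100 steps computed alike whose labelled atoms bear about as much charge, signs aside, at the transition state, acetonitrile in the conductor-like model lowers the barrier in 48, leaves it about the same in 35 and raises it in 17: this step is one of the 17 with the higher barrier; in SMD acetonitrile raises this step's barrier.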